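Read the groups off the reaction as drawn, `C[c:4]1[n:2][c:8](N)[c:9](C)[n:7]1C>>C[C:4]1=[N:2][C:8]1(N)/[C:9](C)=[N:7]/C`: C4 bears a methyl group, C8 an amino group, C9 a methyl group and N7 a methyl group, while N2 carries only its two ring bonds. What is called its class here: steps of two public data sets, computed anew, whose bonds form, break and change in order between the same elements and in the same pattern as this one's. The reactant is an imidazole, a five-membered ring of three carbon atoms and two nitrogen atoms. Going round the ring, N2 stands between C4 and C8, and N7 stands between C4 and C9, so C4 is the carbon flanked by both nitrogens. C8 and C9 are the two neighbouring carbons on the far side, each bonded to one ring nitrogen. Every labelled atom lies in that ring, and every bond that changes runs between labelled atoms. One bond forms: C8-C4, which links two ring carbons across N2. One bond breaks: N7-C4, and this opens the imidazole ring. C8-C9 drops to a single bond, and C8-N2 drops to a single bond. N7-C9 rises to a double bond, and C4-N2 rises to a double bond. The product holds a new three-membered ring of two carbon atoms and one nitrogen atom, an azirine. In that ring C4 keeps its methyl group, and C8 now has four single bonds, to C4, N2, C9 and the amino nitrogen. Outside the ring, C9 keeps its methyl group and N7 keeps its own, and the two atoms now form an imine attached to C8. On geometries from B3LYP-D3(BJ)/def2-SVP throughout: electronic energies in the gas phase, with barriers from the minimum at the reactant end of the path. +0.3 kcal/mol: by so much this step's barrier moves from B3LYP/def2-SVP, 99.4 kcal/mol, to B3LYP-D3(BJ)/def2-SVP, 99.7 kcal/mol. That move has a median of +0.2 kcal/mol in its class (52 steps computed alike) and runs from -0.2 kcal/mol to +0.5 kcal/mol in eight of ten: this step lies inside that span. Between B3LYP/def2-SVP and B3LYP-D3(BJ)/def2-SVP the class's median move is small, +0.2 kcal/mol: on a next step of this class computed alike it is the allowance that counts: 0.4 kcal/mol around the barrier at B3LYP/def2-SVP with the median added, as in eight of ten or more of these steps. For this step too the sum came within the allowance: 99.6 kcal/mol, 0.1 kcal/mol from its barrier at B3LYP-D3(BJ)/def2-SVP; with nothing added the two barriers lie 0.3 kcal/mol apart; this step is one of the 52 steps counted.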